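Student: How high is the barrier for this methyl addition, and how long is the new bond at the transition state?

Tutor: Begin with what the forecaster could see, and what not. It had the structures, the bonds that change, the level and the medium, and it had no number from the calculation. Here is the step as drawn: `O(c1ccc(/C=C2/C(=O)N([c:7]3[cH:6][cH:3]cc(c3)OC)C(=N2)c2ccccc2)cc1)CC(Nc1cc(ccc1)C)=O.[CH3:5]>>c1cc(C2N(C(/C(=C/c3ccc(cc3)OCC(Nc3cccc(c3)C)=O)N=2)=O)[C:7]2C=C(C=[CH:3][C@@H:6]2[CH3:5])OC)ccc1`

What happens here is an attack of a small carbon radical on a ring carbon of a six-membered aromatic ring.

Read the labels with care. C5 is the carbon of the methyl radical, and C6 is a ring CH bonded to C3 and C7. C7 carries a nitrogen of the five-membered ring. On the right, C6 bears the new methyl group, C6-C5 is the new bond, and C6-C7 and C3-C6 are drawn as single bonds.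

The forecaster reasoned that the step would release energy. It expected a real barrier all the same, because the ring should begin to lose its aromatic stabilization as C6 pyramidalized. It thought polar effects should be small for a nearly neutral radical. The forecaster reasoned that spin would spread over C7, C3 and the methoxy-bearing carbon. Both the nitrogen substituent and the methoxy group should then stabilize the developing radical modestly. The forecaster thought that dispersion contact with the large substrate might ease the transition state a little. It concluded that the barrier should sit slightly below that of a plain arene. It expected an early transition state for a moderately exothermic step, with the forming C6-C5 bond long.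

Now we can turn to the energies: barriers count from the isolated molecules, in gas-phase electronic energy. Both energies and geometries are those of OrbMol v2, which is a neural network potential.

Across the step as a whole, the calculation yields a -16.4 kcal/mol reaction energy between the separate, relaxed molecules of the two sides. For the climb you asked about, it gives a barrier of 9.0 kcal/mol. The blind guess of 7.5 kcal/mol for the barrier ended up 1.5 kcal/mol too low. A single starting conformer lies behind the barrier.

Next, look at the ring around the attacked carbon. The optimised structures show C6-C7 measuring 1.38 Å in the path's first minimum and C3-C6 at 1.39 Å in the path's first minimum. Next come C6-C7 at 1.41 Å at the transition state and C3-C6 at 1.42 Å in the transition structure. Then come C6-C7 at 1.50 Å at the path's end and C3-C6 at 1.50 Å at the end of the path, and the new bond appears as C6-C5 at 1.54 Å at the product end. The figure from your question is C6-C5 at 2.18 Å at the transition state. The guess of 2.28 Å for C6-C5 was 0.10 Å too long. The potential was fitted to ωB97M-V in def2-TZVPD. To match DFT on similar steps, the energy of the separated reactants was raised by four tenths of a kcal/mol.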